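How high is the barrier of this step in each of two kinds of calculation, and what do I allow for on a next step of its class?

An amino group and an ethyl group sit on one reacting carbon, and a carboxylic acid group supplies the other, in the reaction `CC(O[CH:9]([NH2:8])[CH2:1]C)[C:4](O)=[O:6]>>[H]/[N:8]=[CH:9]/OC(C)[C:4](O)([OH:6])[CH2:1]C`. This step is classed by the bonds that change in it: a carbon-carbon bond forms, a hydrogen-oxygen bond forms, a carbon-carbon bond breaks, a hydrogen-nitrogen bond breaks, a carbon-nitrogen single bond becomes a double bond and a carbon-oxygen double bond becomes a single bond; the other members are steps that start from one molecule, taken from a public data set and computed anew, that share this pattern. The sorting looks at the changing bonds and at which of them share an atom, at nothing beyond in the molecule; the members hold up to 10 non-hydrogen atoms.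

Let us read the reactant slowly. It is one open-chain molecule, and an ether oxygen links its two parts. C9 bears that oxygen, a hydrogen, the amino nitrogen N8 and the methylene carbon C1, whose other neighbour is a methyl group. N8 holds two hydrogens, and H8 is one of them. C4 is the acid carbon: it carries a hydroxyl group, the carbonyl oxygen O6 and a methine carbon, which in turn bears a methyl group and the ether oxygen. Through that oxygen and the methine carbon, C9 and C4 stand three bonds apart in the reactant.

Now the changes. The ethyl group passes from C9 to C4: C9-C1 breaks and C1-C4 forms. H8 passes from nitrogen to oxygen: N8-H8 breaks and O6-H8 forms. C9-N8 rises to a double bond, and C4-O6 drops to a single bond. At the saddle point the reacting atoms C9, C1, C4, O6, H8 and N8 form a ring of six. What is new in the product is a carbon-nitrogen double bond at C9, with one hydrogen on N8, and a C4 that bears the ethyl group and two hydroxyl groups.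

Geometries from B3LYP-D3(BJ)/def2-SVP; on them electronic energies in the gas phase, barriers from the minimum at the reactant end of the path. The barrier of this step: 62.6 kcal/mol at B3LYP-D3(BJ)/def2-SVP; 70.6 kcal/mol at ωB97M-V/def2-TZVP; the move, +8.0 kcal/mol. Eight of ten of the 60 steps of its class computed alike show a move between +2.3 kcal/mol and +8.0 kcal/mol, with a median of +4.8 kcal/mol: this step lies at the upper edge of that span. For a next step computed alike expect the barrier at ωB97M-V/def2-TZVP within 3.2 kcal/mol of its barrier at B3LYP-D3(BJ)/def2-SVP plus the class's median: of the steps counted, eight of ten or more bear that out. This step's own barriers, 62.6 kcal/mol at B3LYP-D3(BJ)/def2-SVP and 70.6 kcal/mol at ωB97M-V/def2-TZVP, differ by 8.0 kcal/mol; the class's median added gives a sum of 67.4 kcal/mol, 3.2 kcal/mol away: within the allowance. This step is one of the 60 steps counted.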